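`C/[C:1]([CH3:9])=[CH:6]/[CH:5]=[CH:3]\C=C\Cl`

Two methyl groups sit on C1 and a chlorine-bearing vinyl group sits on C3 in the step drawn as `C/[C:1]([CH3:9])=[CH:6]/[CH:5]=[CH:3]\C=C\Cl>>C[C:1](=[CH2:9])/[CH:6]=[CH:5]\[CH2:3]/C=C/Cl`. C9 is one of those methyl carbons, and it holds H9. C1 is double-bonded to C6, C6 is singly bonded to C5, and C5 is double-bonded to C3. In the product the former H9 stands on C3: H9-C3 forms and H9-C9 breaks. In the same step C9-C1 rises to a double bond, C1-C6 drops to a single bond, C6-C5 rises to a double bond and C5-C3 drops to a single bond.

As drawn, from left to right, this step is a [1,5]-sigmatropic hydrogen shift.

From the structures alone, one would expect the cost to lie in a carbon-hydrogen bond that is substantially stretched while the new one is only partly formed. The forecaster reasoned that the conjugation of the diene would be partly disrupted at the saddle point as well. The forecaster judged that the methyl group on C1 and the chlorinated tail on C3 would offer no charge stabilization of consequence. The forecaster expected the product to be less stable than the reactant. A saturated C3 would interrupt the conjugation of the reactant, and the terminal methylene at C9 would be less substituted than the double bond it replaces. The diene created by the shift should offset part of that penalty.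

The first quantity to fix is the barrier. Barriers are counted from the reactant at its lowest located minimum; unless something else is named they are given in electronic energy, in the gas phase, at ωB97M-V/def2-TZVP//B3LYP-D3(BJ)/def2-SVP. The step faces a 44.4 kcal/mol barrier in electronic energy above the reactant at its lowest located minimum at ωB97M-V/def2-TZVP//B3LYP-D3(BJ)/def2-SVP in the gas phase. The blind forecast of 38.0 kcal/mol for the barrier in electronic energy above the reactant at its lowest located minimum at ωB97M-V/def2-TZVP//B3LYP-D3(BJ)/def2-SVP in the gas phase lies 6.4 kcal/mol under the calculated value.

The first variation keeps the structures and changes the method. With the saddle point and the minima on both sides kept as optimised at B3LYP-D3(BJ)/def2-SVP, the barrier in electronic energy above the reactant at its lowest located minimum in the gas phase comes to 43.0 kcal/mol at B3LYP-D3(BJ)/def2-SVP, 44.5 kcal/mol at M06-2X/6-31G(d), 41.9 kcal/mol at PBE0-D3(BJ)/def2-TZVP and 44.4 kcal/mol at ωB97M-V/def2-TZVP. Stated as a shift, going from B3LYP-D3(BJ)/def2-SVP to M06-2X/6-31G(d)//B3LYP-D3(BJ)/def2-SVP, in electronic energy in the gas phase, raises the barrier, counted from the reactant at its lowest located minimum, by 1.5 kcal/mol.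

Solvent comes last. Going from the gas phase to a conductor-like polarizable continuum model of acetonitrile at B3LYP-D3(BJ)/def2-SVP, in electronic energy, moves the barrier, counted from the reactant at its lowest located minimum, by 0.9 kcal/mol, which counts as about the same. Going from the gas phase to the SMD (solvation model based on density) continuum model of acetonitrile at B3LYP-D3(BJ)/def2-SVP, in electronic energy, raises the barrier, counted from the reactant at its lowest located minimum, by 1.1 kcal/mol. A further solvent takes the same two models: going from the gas phase to a conductor-like polarizable continuum model of toluene at B3LYP-D3(BJ)/def2-SVP, in electronic energy, moves the barrier, counted from the reactant at its lowest located minimum, by 0.5 kcal/mol, which counts as about the same, and going from the gas phase to the SMD (solvation model based on density) continuum model of toluene at B3LYP-D3(BJ)/def2-SVP, in electronic energy, moves the barrier, counted from the reactant at its lowest located minimum, by 0.5 kcal/mol, which counts as about the same.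

There remains the question of where the step leads. The step has a reaction energy in electronic energy between the minima at the two ends of the path at ωB97M-V/def2-TZVP//B3LYP-D3(BJ)/def2-SVP in the gas phase that comes to 2.2 kcal/mol. The calculation also holds a reaction energy in electronic energy between the minima at the two ends of the path at B3LYP-D3(BJ)/def2-SVP in the gas phase that comes to 5.2 kcal/mol. The two sides show a reaction energy in electronic energy between the separate, relaxed molecules of the two sides at ωB97M-V/def2-TZVP//B3LYP-D3(BJ)/def2-SVP in the gas phase that comes to 8.1 kcal/mol. The blind forecast of 6.0 kcal/mol for the reaction energy in electronic energy between the separate, relaxed molecules of the two sides at ωB97M-V/def2-TZVP//B3LYP-D3(BJ)/def2-SVP in the gas phase lies 2.1 kcal/mol under the calculated value.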